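Notes to self on a pair of cycloadditions. Start with what is drawn. The ring partner is a five-membered carbocycle with two double bonds, `CC1=CC=CC1` in the methyl member and `N#CC1=CC=CC1` in the cyano member. The other partner is the same aldehyde both times, `[O:3]=[CH:6]C(F)(F)F`, with a trifluoromethyl group on the carbonyl carbon C6. The full labelled reaction of the methyl member is `C[C:8]1=[CH:9][CH:5]=[CH:1]C1.FC(F)(F)[CH:6]=[O:3]>>C[C@@:8]12C[C@@H:1]([CH:5]=[CH:9]1)[O:3][C@H:6]2C(F)(F)F`. Two bonds form: C8-C6 forms and C1-O3 forms. In the product C9-C5 rises to a double bond, while C8-C9, C1-C5 and C6-O3 drop to single bonds. The reacting atoms form a ring of six atoms at the transition state, endo in both members. The group that varies sits directly on C8, an atom that gets a new bond and ends up with four carbon neighbours. C1, the other end of the diene, carries only hydrogen.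

What would one expect from the structures alone? The forecaster reasoned that the aldehyde is the electron-poor partner, so the diene should supply the electrons. It reasoned that a methyl group on C8 would push the filled diene orbitals up toward the empty carbonyl orbital. The cyano group was expected to do the opposite and to drain C8, the atom that should act as nucleophile toward C6. The forecaster judged the space demands of the two groups at C8 to be alike, so it expected electronics to decide. The forecaster expected the methyl member to have the lower barrier by a clear gap.

Convention for what comes next: unless something else is named, an energy here is an electronic energy at ωB97M-V/def2-TZVP on geometries from B3LYP-D3(BJ)/def2-SVP in the gas phase, and a barrier is counted from the separated molecules. On the order of the two barriers, the blind forecast that the methyl member would have the lower barrier holds: the barrier in electronic energy above the separated molecules at ωB97M-V/def2-TZVP//B3LYP-D3(BJ)/def2-SVP in the gas phase for the cyano member, 14.7 kcal/mol, is higher than that for the methyl member, 10.5 kcal/mol. In the calculation, the barrier in electronic energy above the separated molecules at ωB97M-V/def2-TZVP//B3LYP-D3(BJ)/def2-SVP in the gas phase of the cyano member lies 4.2 kcal/mol above that of the methyl member. The blind forecast of 4.0 kcal/mol for the gap by which the methyl member would lie below the other, both barriers taken in electronic energy above the separated molecules at ωB97M-V/def2-TZVP//B3LYP-D3(BJ)/def2-SVP in the gas phase, came out 0.2 kcal/mol too small, which counts as a hit.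

Now the two transition states, bond by bond. One definition is needed here: by bond order is meant the Wiberg bond order in the IAO basis, by charge the IAO charge, at B3LYP-D3(BJ)/def2-SVP. The group stands on C8. The bond to ask about is C8-C6, along with the aldehyde atoms: the two members are about the same in the share of its change in bond order that C8-C6 has made, the charge on C6 and the charge on O3, all at the transition state. Next the bond at the unsubstituted end: the share of its change in bond order that C1-O3 has made at the transition state of the cyano member, 40%, is larger than that at the transition state of the methyl member, 34%. For the place along the path, the transition state is central in both members. Then the charges on the two diene ends. At the substituted carbon, the charge on C8 at the transition state of the methyl member, 0.02 e, is more positive than that at the transition state of the cyano member, -0.05 e. By this measure, the forecaster's expectation that the cyano group would drain C8 does not hold. At the opposite end, the charge on C1 at the transition state of the cyano member, 0.03 e, is more positive than that at the transition state of the methyl member, 0.00 e. Where the step ends: the reaction energy in electronic energy between the separate, relaxed molecules of the two sides at ωB97M-V/def2-TZVP//B3LYP-D3(BJ)/def2-SVP in the gas phase for the methyl member, -19.9 kcal/mol, is lower than that for the cyano member, -14.1 kcal/mol. Finally the barriers at the level of the geometries themselves: the barrier in electronic energy above the separated molecules at B3LYP-D3(BJ)/def2-SVP in the gas phase for the cyano member, 11.3 kcal/mol, is higher than that for the methyl member, 6.1 kcal/mol.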